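I start with what does not vary. Both reactions use the alkyne `CC#CC`, and both make and break the bonds at the same named atoms. I write out the step for the 3-pyridyl member: `C[C:7]#[C:2]C.c1cncc([S:3][OH:6])c1>>C/[CH:7]=[C:2](\C)[S@@:3](c1cccnc1)=[O:6]`. The pentafluorophenyl member brings `OSc1c(F)c(F)c(F)c(F)c1F` as its partner instead, and its step reads `C[C:7]#[C:2]C.Fc1c(F)c(F)c([S:3][OH:6])c(F)c1F>>C/[CH:7]=[C:2](\C)[S@:3](c1c(F)c(F)c(F)c(F)c1F)=[O:6]`.

I read the drawing. H6 leaves O6 and lands on C7. C2 bonds to S3. Two bonds form, C7-H6 and C2-S3, and one breaks, O6-H6. C7 and C2 end up joined by a double bond, and S3-O6 goes from a single to a double bond.

Now the change itself. One group differs, the aromatic ring on S3. S3 gains a bond in this step, so the change sits directly on a reacting atom. O6 is the neighbour of S3, and it loses H6.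

That leaves me three questions. What does the swap do to the barrier? Does it alter the way the bonds change at the transition state? Where does each step end? I take them in that order.

Energies come next. The level is ωB97M-V/def2-TZVP//B3LYP-D3(BJ)/def2-SVP in the gas phase, the energies are given in electronic energy and a barrier is counted from the separated molecules, unless something else is named. In the calculation, going from the pentafluorophenyl member to the 3-pyridyl member lowers the barrier in electronic energy above the separated molecules at ωB97M-V/def2-TZVP//B3LYP-D3(BJ)/def2-SVP in the gas phase by 2.7 kcal/mol, from 19.2 kcal/mol to 16.5 kcal/mol.

On to the two transition states. By bond order is meant the Wiberg bond order in the IAO basis, at B3LYP-D3(BJ)/def2-SVP. I begin at the atom that carries the group, S3. How far has C2-S3 come in each member, and how do the other two bonds compare? The two members are about the same in the mean share of their change in bond order that the three forming and breaking bonds have made, the share of its change in bond order that C7-H6 has made, the share of its change in bond order that C2-S3 has made, the share of its change in bond order that O6-H6 has made and the synchronicity, all at the transition state.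

Next I move one atom along, to O6, and then to the hydrogen it gives away. H6 stands between O6 and C7. Which of its two bonds has come further in the pentafluorophenyl member? O6-H6 and C7-H6 are about equally far along at the transition state of the pentafluorophenyl member. I ask the same of the other member. At the transition state of the 3-pyridyl member, O6-H6 and C7-H6 are about equally far along.

Where does the saddle point stand on the path? The transition state is central in both members.

Now the third question, the end of each step. I take the computed ends: the reaction energy in electronic energy between the separate, relaxed molecules of the two sides at ωB97M-V/def2-TZVP//B3LYP-D3(BJ)/def2-SVP in the gas phase for the 3-pyridyl member, -27.5 kcal/mol, is lower than that for the pentafluorophenyl member, -23.7 kcal/mol.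

I finish with the two barriers once again: the barrier in electronic energy above the separated molecules at B3LYP-D3(BJ)/def2-SVP in the gas phase for the pentafluorophenyl member, 12.9 kcal/mol, is higher than that for the 3-pyridyl member, 10.7 kcal/mol.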